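Bonds to make and break, straight from the labels: `C[Si](C)(C)C[C:8]#[N+:6][CH-:9][C:3](C#N)=[CH2:4]>>C[Si](C)(C)C[C:8]1=[N:6][CH:9]=[C:3](C#N)[CH2:4]1`. As drawn, from left to right, this step is a 1,5-electrocyclisation of a C-vinyl nitrile ylide. C8-C4 is the one new bond on the product side, and no pair of joined atoms comes apart outright. C3-C4 drops to a single bond. C9-C3 rises to a double bond. C8-N6 is drawn triple on the left and double on the right.

Reactant, `[CH2:4]=[C:3](C#N)[CH-:9][N+:6]#[C:8]C[Si](C)(C)C`: an open chain. A silicon atom with three methyl groups is joined through a methylene carbon to C8, C8 is triply bonded to N6, N6 is bonded to C9, and C9 is bonded to C3, with the methylene carbon C4 at the end of the chain. Formal charges as drawn: plus on N6, minus on C9. C9 carries one hydrogen, C3 carries the cyano group, and C4 carries two hydrogens.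

Product, `C[Si](C)(C)C[C:8]1=[N:6][CH:9]=[C:3](C#N)[CH2:4]1`: a neutral molecule with a five-membered ring made of C8, N6, C9, C3 and C4, and nitrogen is the only ring atom that is not carbon. C8 has no hydrogen on either side; in the ring it carries the silicon-bearing methylene group.

A reaction energy is the difference between the reactant and the product, each at its lowest located minimum; the comparison is of electronic energies in the gas phase; the two levels differ in how the energy is computed, not in the structures: the geometries are those of B3LYP-D3(BJ)/def2-SVP. This step's reaction energy is -46.6 kcal/mol at M06-2X/def2-TZVP and -50.8 kcal/mol at ωB97M-V/def2-TZVP; that is a shift of -4.2 kcal/mol. For this class (145 counted steps), the same change of level shifts the reaction energy by -3.9 kcal/mol in the median, by -4.3 kcal/mol to -3.1 kcal/mol in eight of ten; this step is among those counted and lies inside that span. Given a further step of the class, take 3.9 kcal/mol off its reaction energy at M06-2X/def2-TZVP to estimate the one at ωB97M-V/def2-TZVP; 0.8 kcal/mol is the margin, that span's farthest reach from its median; that margin is on the change of level alone. This step by the rule: -46.6 kcal/mol less 3.9 kcal/mol comes to -50.5 kcal/mol, against -50.8 kcal/mol at ωB97M-V/def2-TZVP; the difference, 0.3 kcal/mol, is inside the margin; without the median shift the two values lie 4.2 kcal/mol apart.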